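When `CC(C)=[S+][O-]` adds across the triple bond of `C#Cc1cccc(Cl)c1`, which two orientations are open to it, and how do their transition states and energies compare?

Both paths start from the same two molecules, and they differ in which carbon of the triple bond goes to which end of the other molecule. With labels on the reacting atoms, the two molecules are `C[C:2](C)=[S+:1][O-:5]` and `Clc1cccc([C:3]#[CH:6])c1`. In the sulfur compound, C2 carries two methyl groups and is joined to S1, and S1 carries O5, with a positive formal charge on sulfur and a negative one on oxygen. In the alkyne, C3 is the substituted carbon and carries the chlorophenyl ring, while C6 carries the hydrogen. Any addition here must join C2 to one carbon of the triple bond and O5 to the other, and that leaves two ways.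

One way is the substituted carbon at oxygen path, drawn as `C[C:2](C)=[S+:1][O-:5].Clc1cccc([C:3]#[CH:6])c1>>C[C:2]1(C)[S:1][O:5][C:3](c2cccc(Cl)c2)=[CH:6]1`. Here C2-C6 and O5-C3 form, and the product is `C[C:2]1(C)[CH:6]=[C:3](c2cccc(Cl)c2)[O:5][S:1]1`. In this ring the chlorophenyl group stands on C3, which is bound to oxygen, and C6 with its hydrogen is bound to C2.

The other way is the substituted carbon at carbon path, drawn as `C[C:2](C)=[S+:1][O-:5].Clc1cccc([C:3]#[CH:6])c1>>C[C:2]1(C)[S:1][O:5][CH:6]=[C:3]1c1cccc(Cl)c1`. Here C2-C3 and O5-C6 form, and the product is `C[C:2]1(C)[S:1][O:5][CH:6]=[C:3]1c1cccc(Cl)c1`. In this ring the chlorophenyl group stands on C3, which is bound to C2, and C6 with its hydrogen is bound to oxygen.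

Each path makes two new bonds. In both products S1, O5, C2, C3 and C6 stand in a ring of five atoms. C2-S1 is drawn double in the starting molecule and drops to a single bond in both products. C3 and C6 share a triple bond in the alkyne and a double bond in both products.

How high is the barrier on each path? Do the two paths differ in their reaction energies? And how do the two transition states differ in the progress of the new bonds and in where the charge sits?

Each path runs to its product through a transition state in which the reacting atoms form a ring of five atoms. On the substituted carbon at oxygen path this ring runs through S1, C2, C6, C3 and O5; on the substituted carbon at carbon path it runs through S1, C2, C3, C6 and O5. For what comes next, the charges are IAO charges and the bond orders are of Wiberg's kind, in the IAO basis, at B3LYP-D3(BJ)/def2-SVP. As for the position of these saddle points on their paths, the transition state is early in both paths.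

Now the heights. Unless something else is named, an energy here is an electronic energy at ωB97M-V/def2-TZVP on geometries from B3LYP-D3(BJ)/def2-SVP in the gas phase and a barrier is counted from the separated molecules. Set side by side, the barrier in electronic energy above the separated molecules at ωB97M-V/def2-TZVP//B3LYP-D3(BJ)/def2-SVP in the gas phase on the substituted carbon at carbon path, 23.2 kcal/mol, and that on the substituted carbon at oxygen path, 23.5 kcal/mol, are about the same. Stated as a gap, the barrier in electronic energy above the separated molecules at ωB97M-V/def2-TZVP//B3LYP-D3(BJ)/def2-SVP in the gas phase of the substituted carbon at oxygen path and that of the substituted carbon at carbon path lie 0.3 kcal/mol apart, which counts as about the same. As the verdict on the two paths, the substituted carbon at carbon path and the substituted carbon at oxygen path lie too close to name a winner.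

The products come next: the reaction energy in electronic energy between the separate, relaxed molecules of the two sides at ωB97M-V/def2-TZVP//B3LYP-D3(BJ)/def2-SVP in the gas phase on the substituted carbon at oxygen path, -48.9 kcal/mol, is lower than that on the substituted carbon at carbon path, -45.4 kcal/mol.

In what do the two transition states differ? Start with what they share: the two paths are about the same in the mean share of their change in bond order that the two forming bonds have made and the charge on C2, all at the transition state.

How evenly do the two new bonds form on each path? In the calculation, the synchronicity at the transition state of the substituted carbon at carbon path, 0.76, is larger than that at the transition state of the substituted carbon at oxygen path, 0.66. On the substituted carbon at oxygen path the new bonds are C2-C6 and O5-C3, and the question is which of them has come further. Here, at the transition state of the substituted carbon at oxygen path, C2-C6 is further along than O5-C3.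

Where does the charge sit? O5 bears the negative formal charge in the drawing of the starting molecule, and its computed charge differs between the saddle points: the charge on O5 at the transition state of the substituted carbon at carbon path, -0.65 e, is more positive than that at the transition state of the substituted carbon at oxygen path, -0.75 e.

The two carbons of the alkyne are the next atoms to look at. C3 is the carbon that meets C2 on one path and O5 on the other. The calculation has C3 with a charge of -0.11 e at the transition state of the substituted carbon at carbon path and C6 with a charge of -0.09 e. For the rival saddle point it has C3 with a charge of 0.03 e at the transition state of the substituted carbon at oxygen path and C6 with a charge of -0.23 e.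

A second pair of barriers remains: the calculation shows a barrier on the substituted carbon at carbon path of 11.9 kcal/mol in electronic energy above the separated molecules at B3LYP-D3(BJ)/def2-SVP in the gas phase and a barrier on the substituted carbon at oxygen path of 12.9 kcal/mol in electronic energy above the separated molecules at B3LYP-D3(BJ)/def2-SVP in the gas phase.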